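`C/[CH:7]=[N+:3](/C)[O-:2].C[C:6](C(F)(F)F)=[CH2:4]>>C[C@H:7]1[N:3](C)[O:2][CH2:4][C@@:6]1(C)C(F)(F)F`

`C/[CH:7]=[N+:3](/C)[O-:2].C[C:6](CO)=[CH2:4]>>C[C@H:7]1[N:3](C)[O:2][CH2:4][C@@:6]1(C)CO`

Each of the two reactions drawn here, read from left to right, is a 1,3-dipolar cycloaddition of a nitrone to an alkene.

One group separates the two alkenes: the trifluoromethyl member carries a trifluoromethyl group on C6, and the hydroxymethyl member carries a hydroxymethyl group on that same atom. The nitrone is the same molecule in both reactions: carbon C7, with one methyl group and one hydrogen, is double-bonded to the positively charged nitrogen N3, which holds a second methyl group and the negatively charged oxygen O2. Each alkene has a methylene end, C4, double-bonded to C6, and C6 also holds a methyl group beside the changed group. In both reactions two bonds form: C7-C6 and O2-C4. C7-N3 drops to a single bond, and so does C6-C4. The changed group stands directly on C6, an atom that gains a bond, while C4, at the other end of the alkene, has two hydrogens on it. Each product is a neutral five-membered ring of O2, N3, C7, C6 and C4. In that ring C6 has four carbon neighbours, C7 keeps its methyl group and hydrogen, and N3 keeps its methyl group.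

The numbers compared are electronic energies in the gas phase; both levels use one set of geometries, optimised at B3LYP-D3(BJ)/def2-SVP; the two barriers have the same kind of zero: the separated molecules; at 1.0 kcal/mol or less a gap counts as too close to call.

At B3LYP/def2-SVP, the trifluoromethyl member has a barrier of 20.7 kcal/mol and the hydroxymethyl member one of 24.2 kcal/mol; the trifluoromethyl member's is the lower by 3.5 kcal/mol.

At B3LYP-D3(BJ)/def2-SVP one finds a barrier of 11.0 kcal/mol for the trifluoromethyl member and of 14.4 kcal/mol for the hydroxymethyl member, a gap of 3.4 kcal/mol with the trifluoromethyl member as the lower.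

From B3LYP/def2-SVP to B3LYP-D3(BJ)/def2-SVP the trifluoromethyl member's barrier moves by -9.7 kcal/mol and the hydroxymethyl member's by -9.8 kcal/mol; the hydroxymethyl member's barrier less the trifluoromethyl member's makes a gap of +3.5 kcal/mol before the change and of +3.4 kcal/mol after, a move of 0.1 kcal/mol.

Across 348 counted pairs of 443 reactions in this class, by size, the median move is 8.8 kcal/mol for a barrier and 0.5 kcal/mol for a gap, and eight gaps of ten move by 0.9 kcal/mol or less; of the 245 pairs with a called gap at B3LYP/def2-SVP the order is the same at B3LYP-D3(BJ)/def2-SVP for 228, the other way round for none and too close to call for 17; this pair is one of those counted.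

For a further pair of this class, carry the gap over from B3LYP/def2-SVP to B3LYP-D3(BJ)/def2-SVP unchanged and allow 0.9 kcal/mol, which covers eight cases of ten; a barrier by itself moves by 8.8 kcal/mol in the median, at least twice as far as a gap (0.5 kcal/mol); these numbers leave aside how near either level comes to the truth.

The gap of this pair moves by 0.1 kcal/mol, which lies within the 0.9 kcal/mol that covers eight cases of ten; and the order stands: the lower barrier is the trifluoromethyl member's at B3LYP/def2-SVP and at B3LYP-D3(BJ)/def2-SVP.

How often such an estimate holds was counted on some computed cases of the class; for further cases it may hold less often.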